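Look at this reaction with me: `COC(=O)C[C:9](=[O:6])[Si:7](C)(C)C>>COC(=O)C[C:9][O:6][Si:7](C)(C)C`. Which bonds have to be made and which broken? Si7-O6 is the new bond on the product side, and Si7-C9 is the one that is gone. As drawn, from left to right, this step is a 1,2-shift of silicon from carbon to oxygen in an acylsilane. What do you have on the left? You have a molecule whose carbonyl carbon, C9, carries three partners: the double-bonded oxygen O6, the silicon Si7 and a methylene carbon. That methylene carbon is joined to a methyl ester group, a second carbonyl in the chain. Si7 bears three methyl groups besides its bond to C9. And on the right? C9-O6 drops to a single bond, and O6 now stands between Si7 and C9. What remains at C9? You count a bond to O6 and a bond to the methylene carbon, and C9 bears no hydrogen. The product as drawn is a carbene, with C9 as its divalent carbon. The geometries come from B3LYP-D3(BJ)/def2-SVP and stay the same at both levels; a reaction energy is the difference between the reactant and the product, each at its lowest located minimum; the energies are electronic, in the gas phase. At B3LYP/def2-SVP this step's reaction energy is 28.9 kcal/mol; at B3LYP-D3(BJ)/def2-SVP it is 31.2 kcal/mol; the shift is +2.3 kcal/mol. In this class, with 105 steps counted, shifts run from +0.9 kcal/mol to +2.8 kcal/mol in eight cases of ten, with a median of +1.8 kcal/mol; among those counted, this step lies inside that span. As to a further step of the class, add 1.8 kcal/mol to the value at B3LYP/def2-SVP, and the result estimates its reaction energy at B3LYP-D3(BJ)/def2-SVP; the margin is 1.0 kcal/mol, as far as that span reaches from the median; it is the shift's spread that the margin measures: how near either level comes to the true value is another matter. Applied to this step, the rule turns 28.9 kcal/mol into 30.7 kcal/mol (plus 1.8 kcal/mol); at B3LYP-D3(BJ)/def2-SVP the calculation gives 31.2 kcal/mol, 0.5 kcal/mol away, inside the margin. On the same geometries the more reliable ωB97M-V/def2-TZVP gives this step a reaction energy of +24.0 kcal/mol.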